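We put one forming bond and one breaking bond on the board: `[Pd+:4](<-[OH:5][B-:2](O)(O)[c:1]1ccc(F)cc1)(<-[P:3](C)(c1ccccc1)C)[c:6]1nc(C(=O)NCc2ccccc2)c(N[C@H]2CC[C@@H](CC2)N)c2ncccc12>>[Pd:4](<-[P:3](C)(c1ccccc1)C)([c:1]1ccc(F)cc1)([c:6]1c2c(c(c(C(=O)NCc3ccccc3)n1)N[C@H]1CC[C@H](N)CC1)nccc2)<-[OH:5][B:2](O)O`. The bond Pd4-C1 is completed, and C1-B2 is lost. As drawn, the step is a transmetalation from boron to palladium. We read the drawing first: Pd4 carries C6 of a naphthyridine ring, which bears a benzyl amide and an aminocyclohexylamino group, and it also carries O5 of a boronate. The phosphine is dimethylphenylphosphine, bound through P3. B2 carries the fluorophenyl ring through C1, along with O5 and two further hydroxyl groups. C1 already touches Pd4 at the start, though the drawing shows no bond between the two. The neural network potential OrbMol v2 supplied both energies and geometries. We set a blind forecast on the board before any calculated value.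

The forecaster saw a cationic, square-planar palladium centre with the electron-poor aryl, the small donating phosphine and the boronate oxygen already in place, and judged that most of the usual reorganisation had been paid. Nothing had to leave, and no rotation around O5 was needed, which left only a slide around the ring through Pd4, O5, B2 and C1. The fluorine was thought to weaken the donor power of C1 a little, while the anionic boronate and the cationic metal still made a good pairing. The strained ring and the strong donor opposite the incoming carbon were taken to impose a real but modest barrier. The saddle point was placed early to central, with the forming bond already well advanced and the breaking bond only partly stretched. Charge neutralisation in the gas phase, a strong metal-aryl bond and a neutral boric acid were weighed against a weak donor at O5 and the lost carbon-boron bond, and the forecaster settled on a clearly downhill step.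

We turn to the calculated path. This is a single step of the cycle, from a complex treated as formed. Around Pd4, C1 faces P3 and O5 faces C6 at the top of the barrier. In the starting form Pd4-C1 is 2.32 Å, at the top of the barrier 2.15 Å, in the final form 2.05 Å. On the forming bond at the saddle point the forecaster said 2.25 Å, which is 0.10 Å too long. C1-B2 is 1.65 Å in the starting form and 2.01 Å at the top of the barrier. The guess of 1.85 Å for the breaking bond at the transition state turned out 0.16 Å too short. We track the remaining contacts of the ring next. The angle C1-Pd4-O5 moves from 70° in the starting form to 80° at the top of the barrier and to 90° in the final form. B2-O5 passes from 1.56 Å in the starting form to 1.48 Å at the top of the barrier and to 1.40 Å in the final form. In the starting form Pd4-O5 is 2.13 Å, at the top of the barrier 2.14 Å. The potential was fitted to ωB97M-V in def2-TZVPD. We finish the geometry with the two spectator ligands. In the starting form Pd4-P3 is 2.23 Å, at the top of the barrier 2.29 Å, in the final form 2.36 Å. Pd4-C6 is 1.98 Å in the starting form, 1.98 Å at the top of the barrier and 1.97 Å in the final form. The measure is gas-phase electronic energy, from the starting minimum. We now read a 13.0 kcal/mol barrier. The path was followed from a single starting conformer. The guess of 10.0 kcal/mol for the barrier turned out 3.0 kcal/mol too low. Counted from the start, the final form is 4.2 kcal/mol lower. That leaves 17.2 kcal/mol for the reverse step. For end minus start the guess stood at -18.0 kcal/mol, 13.8 kcal/mol too low.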